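Student: When this sulfur compound with its oxygen meets an alkyne carrying bromine, which bonds change, and how high is the barrier?

Tutor: Start from the drawing, `COC[C:3](COC)=[S+:9][O-:5].C[C:7]#[C:8]Br>>COC[C:3]1(COC)[S:9][O:5][C:7](C)=[C:8]1Br`, and read off the groups on each reacting atom. C3 carries two identical methoxymethyl groups, each joined to it through a methylene carbon, and it has a double bond to S9. The ether oxygens of these groups lie two bonds from C3, and their bonds are drawn the same on both sides of the arrow. S9 bears a formal plus charge. O5, its neighbour, bears a formal minus charge. That gives a chain of three atoms, C3, S9 and O5, with a formal charge on each of its last two members.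

Now the other partner, `C[C:7]#[C:8]Br`. C7 and C8 share a triple bond, C7 carries a methyl group, and C8 carries a bromine atom. Neither alkyne carbon bears a hydrogen.

Next, trace the atoms into the product, `COC[C:3]1(COC)[S:9][O:5][C:7](C)=[C:8]1Br`. C8 is now bonded to C3, and C7 is now bonded to O5. The bromine-bearing carbon has therefore joined the carbon with the two methoxymethyl groups, and the methyl-bearing carbon has joined the oxygen. Two bonds form, C3-C8 and O5-C7. C3-S9 drops to a single bond, and C8-C7 is drawn as a double bond in the product. S9 and O5 stay bonded to each other, and neither carries a formal charge in the product. Walk around the drawn product and you count a ring of five atoms: C3, S9, O5, C7 and C8. C3 now has four single bonds, to its two methylene carbons, to S9 and to C8. The methyl group stays on C7 and the bromine stays on C8. At the saddle point, the reacting atoms form a ring of five atoms.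

How high, then, is the barrier of this step?

Each number in a solvent rests on single points at the gas-phase geometries, in electronic energy at B3LYP-D3(BJ)/def2-SVP, and is set against the gas phase; the barrier is counted from the complex of the two partners; up to 0.5 kcal/mol counts as about the same. For this ring closure the calculation finds a barrier of 17.3 kcal/mol in the gas phase. Acetonitrile raises the barrier by 1.8 kcal/mol in the conductor-like model and raises it by 1.2 kcal/mol in SMD. Toluene raises the barrier by 1.0 kcal/mol in the conductor-like model and raises it by 0.5 kcal/mol in SMD: the second counts as about the same as in the gas phase. Acetonitrile leaves the barrier 0.8 kcal/mol above where toluene leaves it, both in the conductor-like model. By charge is meant the IAO charge. As drawn, the labelled atoms are the carbon C3, the sulfur S9, the oxygen O5 and the alkyne carbons C7 and C8: C3-C8 and O5-C7 form, C3-S9 drops to a single bond, and C8-C7 goes from triple to double. The labelled atoms bear 0.26 e less charge, whatever its sign, at the transition state than at the reactant end of the path. Take 100 steps computed alike whose labelled atoms bear over 0.10 e less charge, signs aside, at the transition state: acetonitrile in the conductor-like model lowers the barrier in 31 of them, leaves it about the same in 35 and raises it in 34; this step is among the 34 with the higher barrier; in SMD acetonitrile raises this step's barrier. The def2-SVP basis is too small for the bonds of oxidised sulfur. On the same geometries the more reliable ωB97M-V/def2-TZVP gives this step a gas-phase barrier of 24.4 kcal/mol.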